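The drawn reaction `CO[C:5]1=[C:2](C)[CH2:10][CH:11]=[CH:3][CH2:4]1>>CO[c:5]1[c:2](C)[cH:10][cH:11][cH:3][cH:4]1.[H][H]` has its reacting hydrogens on two ring methylene carbons: C10 stands next to C2, which bears a methyl group, and C4 stands next to C5, which bears a methoxy group. As drawn, from left to right, this step is a loss of dihydrogen from a cyclohexa-1,4-diene to an arene. The six-membered ring of the reactant holds two double bonds, C2-C5 and C3-C11, and each of C10 and C4 joins one carbon of each double bond. The reacting hydrogens are H10 on C10 and H4 on C4. Two bonds break, H10-C10 and C4-H4, and one forms, H10-H4, the bond of dihydrogen. What is new in the other product is the benzene ring: C10 and C4 now bear one hydrogen each, C10-C2, C10-C11, C5-C4 and C4-C3 gain double-bond character, and C2-C5 and C3-C11 no longer stand as isolated double bonds. Counted from the reactant at its lowest located minimum: electronic energies, gas phase, geometries from B3LYP-D3(BJ)/def2-SVP throughout. Between B3LYP-D3(BJ)/def2-SVP and ωB97M-V/def2-TZVP this step's barrier moves by +3.8 kcal/mol: from 47.6 kcal/mol to 51.4 kcal/mol. The class's own record, 100 steps computed alike: a median move of +3.6 kcal/mol, eight of ten from +3.2 kcal/mol to +4.0 kcal/mol: this step lies inside that span. For a next step of this class computed alike: add the class's median to the barrier at B3LYP-D3(BJ)/def2-SVP and allow for 0.4 kcal/mol: in eight of ten or more of these steps the sum lay that near the barrier at ωB97M-V/def2-TZVP. Taken as it is, this step's barrier at B3LYP-D3(BJ)/def2-SVP misses the one at ωB97M-V/def2-TZVP by 3.8 kcal/mol; adding the median gives 51.2 kcal/mol and leaves 0.2 kcal/mol: within the allowance. The 100 steps counted include this step.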